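`C[n:6]1[n:4][n:5][c:7](-c2ccccc2-c2ccc(Br)cc2)[n:8]1`

The bonds that have to break are C7-N5 and N6-N4, and no new pair of atoms is joined, in the reaction `C[n:6]1[n:4][n:5][c:7](-c2ccccc2-c2ccc(Br)cc2)[n:8]1>>C[N-:6][N+:8]#[C:7]c1ccccc1-c1ccc(Br)cc1.[N:4]#[N:5]`. The step drawn here, read from left to right, is a loss of dinitrogen from a 2-substituted tetrazole to a nitrile imine. The reactant, `C[n:6]1[n:4][n:5][c:7](-c2ccccc2-c2ccc(Br)cc2)[n:8]1`, is built on a ring of five atoms that runs N6, N4, N5, C7, N8 and closes from N8 back to N6. Four of the ring atoms are nitrogens, and C7 is the one carbon. The drawing places no formal charge on any of them. A methyl group stands on N6, the nitrogen flanked by N4 and N8. C7, flanked by N5 and N8, carries a phenyl ring, and the ortho position of that ring bears a second phenyl ring with a bromine para to the link between the two. The product side holds two separate molecules. One is dinitrogen, `[N:4]#[N:5]`, made up of N4 and N5 alone, and these two atoms are drawn with a triple bond between them. The other is the nitrile imine `C[N-:6][N+:8]#[C:7]c1ccccc1-c1ccc(Br)cc1`, an open chain in which the five-membered ring is gone. In this chain C7 has two neighbours, N8 and the aryl carbon, and C7-N8 is drawn as a triple bond. N8 carries a formal positive charge. N6, at the end of the chain, has the methyl group and N8 as its neighbours and carries a formal negative charge. The energies are electronic, in the gas phase; by reaction energy is meant the difference between the separate, relaxed molecules of the two sides; the two levels differ in how the energy is computed, not in the structures: the geometries are those of B3LYP-D3(BJ)/def2-SVP. This step's reaction energy is 21.7 kcal/mol at M06-2X/def2-TZVP and 25.7 kcal/mol at ωB97M-V/def2-TZVP; the shift is +4.0 kcal/mol. In this class, with 274 steps counted, the median shift is +3.6 kcal/mol, with eight of ten between +3.0 kcal/mol and +5.4 kcal/mol; this step is among those counted and lies inside that span. For a further step of this class, the reaction energy at ωB97M-V/def2-TZVP is estimated as the one at M06-2X/def2-TZVP plus 3.6 kcal/mol; 1.8 kcal/mol is the margin, as far as that span reaches from the median; such a margin covers the move from one level to the other and says nothing of the error left at the second. Applied to this step, the rule turns 21.7 kcal/mol into 25.3 kcal/mol (plus 3.6 kcal/mol); at ωB97M-V/def2-TZVP the calculation gives 25.7 kcal/mol, a gap of 0.4 kcal/mol, inside the margin.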